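In `c1c[cH:3][n:9][n:2][cH:5]1.C[C:6]#[C:7]CO>>C[c:6]1[cH:5]cc[cH:3][c:7]1CO.[N:2]#[N:9]`, a methyl group sits on C6 and a hydroxymethyl group on C7, the two carbons of the triple bond. In the other partner, C3 and C5 are the ring carbons bonded to the nitrogens, C3 to N9 and C5 to N2, and each carries one hydrogen.

As drawn, from left to right, this step is a Diels-Alder reaction of a triazine or pyridazine with an alkyne in which dinitrogen leaves in the same kinetic step. From the saddle point the path followed at this level leads down to the aromatic ring and dinitrogen and passes the bicyclic adduct's geometry without stopping at a minimum.

What are the two molecules on the left? `c1c[cH:3][n:9][n:2][cH:5]1` is a six-membered ring of four carbons and two neighbouring nitrogens, N2 and N9; two unlabelled ring carbons, each with its hydrogen, link C3 to C5. `C[C:6]#[C:7]CO` is a chain of four carbons: the methyl carbon, C6, C7 and a methylene carbon that bears a hydroxyl group.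

What stands on the right? `C[c:6]1[cH:5]cc[cH:3][c:7]1CO` is a benzene ring of six carbons, C3, C7, C6, C5 and the two unlabelled ones, in that sequence, with its two substituents on neighbouring ring atoms. `[N:2]#[N:9]` is dinitrogen, N2 and N9 joined by a triple bond.

Which bonds are new, and which are gone? C5-C6 and C3-C7 are new on the product side, and they join the alkyne carbons to the former ring carbons of the left side. C5-N2 and N9-C3 are gone. C6-C7, the triple bond of the alkyne, is a bond of the benzene ring on the product side.

A reaction energy is the difference between the separate, relaxed molecules of the two sides; all energies are electronic energies in the gas phase; one set of geometries, optimised at B3LYP-D3(BJ)/def2-SVP, serves both levels. For this step the calculation gives a reaction energy of -96.5 kcal/mol at B3LYP-D3(BJ)/def2-SVP and of -94.8 kcal/mol at B3LYP-D3(BJ)/def2-TZVP: the reaction energy shifts by +1.7 kcal/mol. For this class (156 counted steps), shifts run from 0.0 kcal/mol to +1.7 kcal/mol in eight cases of ten, with a median of +1.0 kcal/mol; among those counted, this step lies at the upper end of that span. For a further step in this class, the reaction energy at B3LYP-D3(BJ)/def2-TZVP is estimated as the one at B3LYP-D3(BJ)/def2-SVP plus 1.0 kcal/mol, give or take 1.0 kcal/mol, that span's farthest reach from its median; the margin tells how well the one level can stand in for the other in this class, not how accurate either is. Worked on this step, -96.5 kcal/mol plus 1.0 kcal/mol makes -95.5 kcal/mol, against -94.8 kcal/mol at B3LYP-D3(BJ)/def2-TZVP, 0.7 kcal/mol away, inside the margin.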